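Question: for the ring-forming addition `C[C:8]#[N+:1][O-:6].O=[N+]([O-])/[CH:3]=[CH:2]/C(F)(F)F>>C[C:8]1=[N:1][O:6][C@H:2](C(F)(F)F)[C@H:3]1[N+](=O)[O-]`, how does the computed barrier differ from one level of theory to another when the geometries stay the same?

Answer. Start with the structures as drawn. In `C[C:8]#[N+:1][O-:6]` the carbon C8 carries a methyl group and is triply bonded to N1, which bears a formal positive charge. N1 is bonded in turn to O6, which bears a formal negative charge. In `O=[N+]([O-])/[CH:3]=[CH:2]/C(F)(F)F` the two alkene carbons each carry one hydrogen. C3 holds the nitro group and C2 holds the trifluoromethyl group, and the two groups are drawn trans across the double bond.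

The product `C[C:8]1=[N:1][O:6][C@H:2](C(F)(F)F)[C@H:3]1[N+](=O)[O-]` tells which bonds must change. C8-C3 forms and O6-C2 forms, two new bonds in the same step. C8-N1 drops to a double bond and C3-C2 drops to a single bond. In the product the nitro-bearing carbon stands next to the methyl-bearing carbon, and the carbon with the trifluoromethyl group is bonded to oxygen. At the saddle point the reacting atoms C8, N1, O6, C2 and C3 form a ring of five atoms.

The saddle point and the minima on both sides were optimised at B3LYP-D3(BJ)/def2-SVP in the gas phase; every other level is a single point on those geometries. Before any energy the convention has to be fixed: barriers are counted from the separated molecules; unless something else is named they are given in electronic energy, in the gas phase, at B3LYP-D3(BJ)/def2-SVP.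

What does going from the level of the geometries to each of the other levels do to the barrier of this step? The same functional name with another basis set comes first: set against B3LYP-D3(BJ)/def2-SVP, B3LYP/6-31G(d)//B3LYP-D3(BJ)/def2-SVP raises the barrier, counted from the separated molecules, by 6.3 kcal/mol, both in electronic energy in the gas phase (this shift includes the effect of dropping the dispersion correction). Next in the series, set against B3LYP-D3(BJ)/def2-SVP, PBE0-D3(BJ)/def2-SVP//B3LYP-D3(BJ)/def2-SVP moves the barrier, counted from the separated molecules, by 0.3 kcal/mol, which counts as about the same, both in electronic energy in the gas phase. For the third level, set against B3LYP-D3(BJ)/def2-SVP, M06-2X/6-311+G(d,p)//B3LYP-D3(BJ)/def2-SVP raises the barrier, counted from the separated molecules, by 4.1 kcal/mol, both in electronic energy in the gas phase. For the fourth, set against B3LYP-D3(BJ)/def2-SVP, ωB97M-V/def2-TZVP//B3LYP-D3(BJ)/def2-SVP raises the barrier, counted from the separated molecules, by 4.4 kcal/mol, both in electronic energy in the gas phase.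

How high, then, is the barrier itself at each level? At the level of the geometries the calculation finds a barrier of 2.7 kcal/mol in electronic energy above the separated molecules at B3LYP-D3(BJ)/def2-SVP in the gas phase. The first single point yields a barrier of 9.0 kcal/mol in electronic energy above the separated molecules at B3LYP/6-31G(d)//B3LYP-D3(BJ)/def2-SVP in the gas phase. The second comes out as a barrier of 2.4 kcal/mol in electronic energy above the separated molecules at PBE0-D3(BJ)/def2-SVP//B3LYP-D3(BJ)/def2-SVP in the gas phase. The third puts this saddle point at a barrier of 6.8 kcal/mol in electronic energy above the separated molecules at M06-2X/6-311+G(d,p)//B3LYP-D3(BJ)/def2-SVP in the gas phase. The fourth single point has a barrier of 7.1 kcal/mol in electronic energy above the separated molecules at ωB97M-V/def2-TZVP//B3LYP-D3(BJ)/def2-SVP in the gas phase.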